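Which bonds change in this step, how high is its barrier, and where does the step stand among its like?

In the reaction as drawn, `C[C@H]1O[CH2:5][C@H:4]1[OH:6]>>C[C@@H](O[CH3:5])[CH:4]=[O:6]`, C4 carries a hydroxyl group, O6-H6, and one hydrogen, while C5 is a methylene carbon joined to a ring oxygen. What is called its class here: steps of two public data sets, computed anew, whose bonds form, break and change in order between the same elements and in the same pattern as this one's.

The reactant `C[C@H]1O[CH2:5][C@H:4]1[OH:6]` is an oxetane, a ring of four atoms: the ring oxygen, C5, C4 and a third carbon that bears a methyl group and one hydrogen. This third carbon is joined to C4 on one side and to the ring oxygen on the other. It carries no label, and neither does the ring oxygen. The bonds from the ring oxygen to C5 and to the methyl-bearing carbon stand on both sides of the arrow, as does the bond from that carbon to C4.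

The reactant and the product are isomers, and the step has one molecule on each side. Four bonds change. O6-H6 breaks and C5-H6 forms, which carries H6 from the oxygen to the methylene carbon. C5-C4 breaks, and this opens the ring. C4-O6 rises to a double bond. At the saddle point, C4, O6, H6 and C5 form a ring of four atoms.

The product `[CH3:5]O[C@H](C)[CH:4]=[O:6]` is an open chain. C5 is now the methyl carbon of a methoxy group, and C4 is an aldehyde carbon bearing one hydrogen and the doubly bonded O6. The stereocentre drawn at C4 is gone.

Gas phase, electronic energies, barriers from the minimum at the reactant end of the path; the geometries come from B3LYP-D3(BJ)/def2-SVP. -0.1 kcal/mol: by so much this step's barrier moves from B3LYP/def2-SVP, 79.5 kcal/mol, to B3LYP-D3(BJ)/def2-SVP, 79.4 kcal/mol. The class's own record, 194 steps computed alike: a median move of 0.0 kcal/mol, eight of ten from -0.4 kcal/mol to +0.4 kcal/mol: this step lies inside that span. A small median move, 0.0 kcal/mol: what counts on a next step of this class computed alike is the allowance, 0.4 kcal/mol around the barrier at B3LYP/def2-SVP with the median added: it held in eight of ten or more of these steps. On this step itself 79.5 kcal/mol with the median added gives 79.5 kcal/mol, 0.1 kcal/mol from the 79.4 kcal/mol at B3LYP-D3(BJ)/def2-SVP: within that allowance; without the median added the miss is 0.1 kcal/mol; this step is itself among the 194 steps counted.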